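Put yourself in the seat of somebody who sees only the drawing, `[CH:7]1=[CH:5][CH2:3][N:2]=[N:6][CH2:1]1`, and has to say what happens next. The forecaster thought at once of a ring that throws out dinitrogen. Look at the structure with me. It is a six-membered ring. The two nitrogen atoms N2 and N6 share a double bond, each is tied to a methylene carbon, and opposite them lies the double bond between C5 and C7. The products are `[CH2:1]=[CH:7][CH:5]=[CH2:3]` and `[N:2]#[N:6]`. What has to happen to the bonds? C3-N2 breaks and C1-N6 breaks. C3-C5 rises to a double bond, and so does C7-C1, while C5-C7 drops to a single bond and N2-N6 rises to a triple bond.

How did the reasoning go from there? The forecaster reasoned that a very stable leaving molecule and a conjugated diene should make the step strongly exergonic. From that it expected an early transition state, with the two breaking bonds stretched only part of the way. The forecaster argued that the symmetry of the ring should give both breaking bonds the same length at the saddle point. For the barrier, the forecaster pictured a thermal process that would be accessible yet would still need some heating for the parent ring.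

Now to the calculation, and we begin with geometry. Where do the two bonds start? The optimised path has C3-N2 at 1.51 Å at the reactant end of the path and C1-N6 at 1.51 Å. At the saddle point you find C3-N2 at 1.83 Å at the transition state. On that distance, the forecast of 2.05 Å for C3-N2 came out 0.22 Å too long. Its partner on the other side of the ring is C1-N6 at 1.83 Å. The forecast of 2.05 Å for C1-N6 came out 0.22 Å too long. The motion across the saddle point carries a single imaginary frequency of 547i cm-1, and of the stretching of the two breaking bonds in the imaginary mode, C3-N2 makes up 50%.

How far have the bonds come in terms of electrons? A word on terms: by bond order is meant the Wiberg bond order in the IAO basis, by charge the IAO charge, at B3LYP-D3(BJ)/def2-SVP. The breaking bonds show a bond order of 0.59 for C3-N2 at the transition state and a bond order of 0.59 for C1-N6. The nitrogen pair has a bond order of 2.35 for N6-N2, and the old double bond of the ring has a bond order of 1.57 for C5-C7. The outer carbon bonds stand at a bond order of 1.29 for C3-C5 and a bond order of 1.29 for C7-C1. Put as progress, the two breaking bonds have made 38% of their change in bond order on average. As for where the saddle point lies on the way, the blind forecast that the transition state would be early holds: the saddle point is early.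

That leaves the energies, and you need the convention for them: energies are given in free energy (harmonic, 1 atm) at ωB97M-V/def2-TZVP//B3LYP-D3(BJ)/def2-SVP in the gas phase, unless something else is named, and a barrier is counted from the reactant at its lowest located minimum. What does the whole step give back? The computed balance is a -51.5 kcal/mol reaction energy in free energy (harmonic, 1 atm) between the separate, relaxed molecules of the two sides at ωB97M-V/def2-TZVP//B3LYP-D3(BJ)/def2-SVP in the gas phase. How does a surrounding medium act on the climb? In the polar case, going from the gas phase to the SMD (solvation model based on density) continuum model of acetonitrile at B3LYP-D3(BJ)/def2-SVP, in electronic energy, raises the barrier, counted from the reactant at its lowest located minimum, by 2.9 kcal/mol. And how high is the climb itself? With one of the other functionals you get a barrier of 7.6 kcal/mol in free energy (harmonic, 1 atm) above the reactant at its lowest located minimum at B3LYP-D3(BJ)/def2-SVP in the gas phase. The value to set beside the structures is a barrier of 10.8 kcal/mol in free energy (harmonic, 1 atm) above the reactant at its lowest located minimum at ωB97M-V/def2-TZVP//B3LYP-D3(BJ)/def2-SVP in the gas phase. Here the blind forecast of 24.0 kcal/mol for the barrier in free energy (harmonic, 1 atm) above the reactant at its lowest located minimum at ωB97M-V/def2-TZVP//B3LYP-D3(BJ)/def2-SVP in the gas phase came out 13.2 kcal/mol too high.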